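`F[B-:4](F)([CH2:1][CH:8]=[CH2:5])[N+:3](C1CCC1)=[CH2:9]`

We begin with the ring of six atoms in which the bonds change. Going round it on the board we pass C1, C8, C5, C9, N3 and B4, and from B4 we return to C1. Here is the whole step, with those labels on the atoms: `F[B-:4](F)([CH2:1][CH:8]=[CH2:5])[N+:3](C1CCC1)=[CH2:9]>>F[B:4](F)[N:3](C1CCC1)[CH2:9][CH2:5][CH:8]=[CH2:1]`. The step drawn here, read from left to right, is a transfer of the allyl group from boron to the imine carbon within the adduct of an allylborane with an imine, over a ring of six, giving an aminoborane.

Let us read the left-hand side. B4 carries two fluorine atoms and a formal negative charge, and it is bonded to N3 and to C1. C1 is the methylene end of the allyl group: it is joined to C8 by a single bond, and C8 is joined to the terminal methylene carbon C5 by a double bond. N3 carries a formal positive charge and a cyclobutyl group, and it is joined to the methylene carbon C9 by a double bond. C5 and C9 are the two ring atoms with no bond between them on this side.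

Now the right-hand side. C5-C9 is a new bond and C1-B4 is lost. C8-C1 rises to a double bond, C5-C8 drops to a single bond and N3-C9 drops to a single bond. B4 carries the two fluorine atoms and N3, N3 carries B4, C9 and the cyclobutyl group, and neither atom bears a formal charge. The allyl group now hangs on C9 through C5, with C1 as its free methylene end.

Two conventions go on the board. Unless something else is named, an energy here is an electronic energy at B3LYP-D3(BJ)/def2-SVP in the gas phase and a barrier is counted from the minimum at the reactant end of the path. The bond orders are of Wiberg's kind, in the IAO basis and the charges are IAO charges.

How far apart are C5 and C9 at a point on the way up, and how long is C1-B4 there? 26% into the stretch of the path in which the bonds change, the electronic energy at B3LYP-D3(BJ)/def2-SVP in the gas phase stands at 4.2 kcal/mol above the minimum at the reactant end of the path; C5-C9 is 2.42 Å long (bond order 0.19), C1-B4 is 1.70 Å long (0.74).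

Keeping our eyes on C5-C9 and C1-B4, where does the transition state lie? The transition state lies at 44% of the stretch of the path in which the bonds change. How high is the saddle point for this exchange of C1-B4 for C5-C9? The calculation puts it at a barrier of 6.3 kcal/mol at B3LYP-D3(BJ)/def2-SVP in the gas phase, in electronic energy, above the minimum at the reactant end of the path. Beside that barrier stands a barrier of 9.8 kcal/mol at ωB97M-V/def2-TZVP//B3LYP-D3(BJ)/def2-SVP in the gas phase, in electronic energy, above the minimum at the reactant end of the path.

How far have C5-C9 and C1-B4 changed in bond order at that saddle point? At the transition state the two forming and breaking bonds stand, on average, at 37% of their change in bond order; under 40% counts as early and over 60% as late, so it is early; the per cent of the stretch measures something else, the place on the way. At the saddle point the six atoms C1, C8, C5, C9, N3 and B4 lie roughly as in the chair form of cyclohexane, not as in its boat form. Along the path the bonds change in one stage.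

We go on along the path and look again at C5-C9 and C1-B4. 98% into the stretch of the path in which the bonds change, the electronic energy at B3LYP-D3(BJ)/def2-SVP in the gas phase stands at 17.1 kcal/mol below the minimum at the reactant end of the path; C5-C9 is 1.57 Å long (bond order 0.96), C1-B4 is 2.50 Å long (0.08). The path goes on beyond the point at 98% of that stretch: the energy there is still 5.7 kcal/mol above the minimum at the product end of the path. The calculation gives a reaction energy of -22.8 kcal/mol at B3LYP-D3(BJ)/def2-SVP in the gas phase, in electronic energy, between the minima at the two ends of the path.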